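The reaction as drawn is `[CH2:6]=[NH+:5][CH2-:7].Fc1ccccc1C[C:8]#[CH:9]>>Fc1ccccc1C[C:8]1=[CH:9][CH2:6][NH:5][CH2:7]1`. On the left stands a chain of three atoms. C6 and C7 each carry two hydrogens and no other group, and N5 between them carries one hydrogen. The formal positive charge sits on N5 and the negative one on C7, while C6 is double-bonded to N5. In the other molecule, C9 is the terminal alkyne carbon with its one hydrogen. C8 carries a methylene group, and that methylene is joined to a benzene ring with a fluorine on the neighbouring ring carbon. As drawn, from left to right, this step is a 1,3-dipolar cycloaddition of an azomethine ylide to an alkyne.

Which bonds change? Two bonds form, C6-C9 and C7-C8. They close a ring of five atoms: N5, C6, C9, C8 and C7. C6-N5 drops to a single bond. In the drawn product, C8 and C9 are joined by a double bond, and N5 is a neutral amine nitrogen with one hydrogen.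

What barrier would the structures alone suggest? The forecaster judged the unsubstituted ylide to be very reactive. It reasoned that the frontier orbital of the ylide would be high in energy. The forecaster thought that an unactivated alkyne would keep the barrier from being as low as with an electron-poor partner. It expected the reactivity of the ylide to compensate for this.

What energy change would the whole step bring? The forecaster reasoned that two pi bonds would be traded for two new carbon-carbon sigma bonds. It thought that the charge separation of the ylide would be relieved. The forecaster expected a strongly exothermic step.

How high is the barrier, then? Energies are given in electronic energy at ωB97M-V/def2-TZVP//B3LYP-D3(BJ)/def2-SVP in the gas phase and a barrier is counted from the complex of the two partners, unless something else is named. The calculation gives a barrier of 7.4 kcal/mol at ωB97M-V/def2-TZVP//B3LYP-D3(BJ)/def2-SVP in the gas phase, in electronic energy, above the complex of the two partners. The blind forecast of 11.0 kcal/mol for the barrier in electronic energy above the complex of the two partners at ωB97M-V/def2-TZVP//B3LYP-D3(BJ)/def2-SVP in the gas phase came out 3.6 kcal/mol too high.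

Does that number depend on the method? Keep the structures and change only the energy evaluation. One set of structures, the saddle point and the minima on both sides as optimised at B3LYP-D3(BJ)/def2-SVP, gives a barrier in electronic energy above the complex of the two partners in the gas phase of 7.0 kcal/mol at B3LYP-D3(BJ)/def2-SVP, 6.5 kcal/mol at B3LYP-D3(BJ)/6-31G(d), 5.4 kcal/mol at PBE0-D3(BJ)/def2-SVP, 5.7 kcal/mol at PBE0-D3(BJ)/def2-TZVP and 7.4 kcal/mol at ωB97M-V/def2-TZVP. Take the same functional with another basis set. With B3LYP-D3(BJ)/def2-SVP as the reference, B3LYP-D3(BJ)/6-31G(d)//B3LYP-D3(BJ)/def2-SVP moves the barrier, counted from the complex of the two partners, by no more than 0.5 kcal/mol, in electronic energy in the gas phase: the two values count as about the same. Now take the other hybrid functional. With B3LYP-D3(BJ)/def2-SVP as the reference, PBE0-D3(BJ)/def2-SVP//B3LYP-D3(BJ)/def2-SVP gives a barrier, counted from the complex of the two partners, that is 1.6 kcal/mol lower, in electronic energy in the gas phase. For the second basis set of that functional, with B3LYP-D3(BJ)/def2-SVP as the reference, PBE0-D3(BJ)/def2-TZVP//B3LYP-D3(BJ)/def2-SVP gives a barrier, counted from the complex of the two partners, that is 1.3 kcal/mol lower, in electronic energy in the gas phase.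

What does a continuum around the molecules do to the barrier? The barrier, counted from the complex of the two partners, moves by 0.4 kcal/mol on the way from the gas phase into a conductor-like polarizable continuum model of acetonitrile, at B3LYP-D3(BJ)/def2-SVP, in electronic energy: the two values count as about the same. With the second model of that solvent, the barrier, counted from the complex of the two partners, moves by 0.8 kcal/mol on the way from the gas phase into the SMD (solvation model based on density) continuum model of acetonitrile, at B3LYP-D3(BJ)/def2-SVP, in electronic energy: the two values count as about the same. Turning to the other solvent, the barrier, counted from the complex of the two partners, moves by 0.2 kcal/mol on the way from the gas phase into a conductor-like polarizable continuum model of toluene, at B3LYP-D3(BJ)/def2-SVP, in electronic energy: the two values count as about the same. With its second model, the barrier, counted from the complex of the two partners, moves by 0.7 kcal/mol on the way from the gas phase into the SMD (solvation model based on density) continuum model of toluene, at B3LYP-D3(BJ)/def2-SVP, in electronic energy: the two values count as about the same.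

Where does the step lead? The optimised structures yield a reaction energy of -75.2 kcal/mol at B3LYP-D3(BJ)/def2-SVP in the gas phase, in electronic energy, between the minima at the two ends of the path. The calculation finds a reaction energy of -80.9 kcal/mol at ωB97M-V/def2-TZVP//B3LYP-D3(BJ)/def2-SVP in the gas phase, in electronic energy, between the minima at the two ends of the path. The blind forecast of -62.0 kcal/mol for the reaction energy in electronic energy between the minima at the two ends of the path at ωB97M-V/def2-TZVP//B3LYP-D3(BJ)/def2-SVP in the gas phase came out 18.9 kcal/mol too high.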